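`COC(=O)[C:2](C#N)=[N+:1]=[N-:5].C[C:7]#[C:6]C(F)(F)F`

How far along its path from the two partners to the ring product does the saddle point of this step lie, and where does that stand among the steps of its class?

The ring of atoms in which the bonds change holds five atoms at the saddle point: C2, N1 and N5 from one molecule, C6 and C7 from the other. The reaction as drawn is `COC(=O)[C:2](C#N)=[N+:1]=[N-:5].C[C:7]#[C:6]C(F)(F)F>>COC(=O)[C@@:2]1(C#N)[N:1]=[N:5][C:6](C(F)(F)F)=[C:7]1C`. As drawn, from left to right, this step is a 1,3-dipolar cycloaddition of a diazo compound to an alkyne.

The diazo compound is `COC(=O)[C:2](C#N)=[N+:1]=[N-:5]`. Its C2 is the diazo carbon, doubly bonded to N1. N1 carries the formal positive charge and is doubly bonded in turn to N5, the end atom of the chain, which carries the formal negative charge. C2 bears two groups besides: a methyl ester group, attached through its carbonyl carbon, and a cyano group, attached through its carbon. N1 and N5 bear no substituent. The alkyne is `C[C:7]#[C:6]C(F)(F)F`. Its triple bond joins C7 and C6. C7 bears a methyl group, and C6 bears a trifluoromethyl group.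

The product is `COC(=O)[C@@:2]1(C#N)[N:1]=[N:5][C:6](C(F)(F)F)=[C:7]1C`, a neutral ring of five atoms with no formal charges. Read around the ring, it runs C2, N1, N5, C6, C7 and back to C2.

Two bonds form, and they close the ring. C2-C7 joins the diazo carbon to the alkyne carbon with the methyl group. N5-C6 joins the end nitrogen to the alkyne carbon with the trifluoromethyl group. No bond breaks as drawn. C2-N1 drops to a single bond. C7-C6 drops to a double bond. N1-N5 is drawn double on both sides of the arrow.

In the product C2 has four single bonds, to N1, to C7, to the ester carbon and to the cyano carbon, and it is a stereocentre as drawn. The ester, cyano, methyl and trifluoromethyl groups stay on the atoms that bear them in the two starting molecules, and none of the four takes part in the bond changes as drawn.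

A bond's progress is the share made of its change in Wiberg bond order from end to end of the path; the energies, electronic, in the gas phase, at B3LYP-D3(BJ)/def2-SVP, count from the complex of the two partners. 26.0 kcal/mol up to the saddle point, -28.4 kcal/mol from end to end of the path. The saddle point has C2-C7 at 2.32 Å (bond order 0.27) and N5-C6 at 2.11 Å (bond order 0.33). There the two forming bonds have come 29% of their way on the mean; in its class, 233 steps computed alike, the median is 27% and eight of ten lie between 23% and 30%: this step lies at the upper edge of that span, within a point of its end. These steps split at their median reaction energy, -44.0 kcal/mol: the more downhill half has its saddle points at a median of 25%, the other half at 28%: in this class the bonds have come less far at the saddle points of the more downhill steps; this step is of the less downhill half. Three classes, computed alike and ordered by their median reaction energies, each with that median and, behind it, the median of how far the bonds have come at its saddle points: this step's class, 233 steps: -44.0 kcal/mol, 27%; a transfer of two hydrogens from formic acid to a carbonyl group, drawn as one step, 66 steps: -17.7 kcal/mol, 42%; an azide-tetrazole ring closure, 382 steps: +0.9 kcal/mol, 36%. Within 4 points of the median of this step's class: there lie eight of ten or more of its steps, and so much a next step of the class has to allow for; less far the more downhill that next step is. At the more reliable ωB97M-V/def2-TZVP the median reaction energy for the azide-tetrazole ring closure would be about -5 kcal/mol in place of +0.9 kcal/mol, so over half of the steps counted for it are downhill, not uphill.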